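The forecaster saw the structures, the bonds that change, the level and the medium. It saw no number from the calculation: no energy, no distance, no bond order. I start where it started, with the drawing. The step is `C[Si](C)(C)C[C@@H:2]1[CH:4]=[CH:5][CH2:6][O:3][C:8]1=O>>C[Si](C)(C)C/[CH:2]=[CH:4]\[CH:5]=[CH2:6].O=[C:8]=[O:3]`. The ring of the reactant has six atoms. Going round it I meet C2, C4, C5, C6, O3 and C8. C2 carries the trimethylsilylmethyl group. C8 is the carbonyl carbon, and O3 joins it to C6. C4 and C5 share the ring's double bond. Now I commit to the bookkeeping. C2-C8 breaks. C6-O3 breaks. C2-C4 rises to a double bond. C5-C6 rises to a double bond. C4-C5 drops to a single bond. O3-C8 rises to a double bond. Carbon dioxide departs, and the diene remains.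

What did the forecaster make of this? The forecaster thought of a thermally allowed pericyclic process with six electrons. The forecaster reasoned that silicon beta to C2 would stabilise positive character at C2. It argued that the carboxyl fragment could take up the negative character. It concluded that C2-C8 should be the more advanced cleavage and that C6-O3 should lag somewhat. The forecaster expected the substituent to lower the barrier somewhat relative to an unsubstituted ring. It reasoned that a stable gas and a conjugated diene would leave the step roughly thermoneutral to exergonic, so the transition state should sit near the middle of the coordinate. Both bonds should be stretched beyond bonding distance at that point.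

I turn to the calculation, and I begin with geometry. The ring holds a C2-C8 distance of 1.53 Å at the reactant end of the path and a C6-O3 distance of 1.43 Å. Now the transition state. The calculation finds a C2-C8 distance of 1.79 Å at the transition state. The forecast of 2.25 Å for C2-C8 was 0.46 Å too long. Then the bond from C6 to O3. The optimised structure has a C6-O3 distance of 2.14 Å. The forecast of 2.05 Å for C6-O3 was 0.09 Å too short, which counts as a hit.

How far has each bond come? I want bond orders here, and by bond order is meant the Wiberg bond order in the IAO basis, by charge the IAO charge, at B3LYP-D3(BJ)/def2-SVP. The transition state holds C2-C8 with a bond order of 0.59 at the transition state and C6-O3 with a bond order of 0.31. Around the ring I note C2-C4 with a bond order of 1.27, C5-C6 with a bond order of 1.47 and O3-C8 with a bond order of 1.51. I add C4-C5 with a bond order of 1.44. The bond order of C6-O3 at the transition state, 0.31, is smaller than that of C2-C8, 0.59. C2-C8 has made 38% of its change in bond order at the transition state, and C6-O3 has made 67% of its change in bond order. C6-O3 is further along than C2-C8 at the transition state. The blind forecast that C2-C8 would be the more advanced cleavage does not hold. As for the sequence, along the path C6-O3 changes before C2-C8. The two breaking bonds have made 52% of their change in bond order on average at the transition state, and I note a synchronicity of 0.72 at the transition state. The blind forecast that the transition state would be central holds: this is a central transition state. The path runs in one stage.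

The mode at the top is next. The transition state has a single imaginary frequency of 595i cm-1. C2-C8 makes up 63% of the stretching of the two breaking bonds in the imaginary mode, and C6-O3 makes up 37% of the stretching of the two breaking bonds in the imaginary mode.

Energies remain, and I ask two things. How far apart do the two ends lie, and how high is the pass? I fix the ground: what follows is free energy (low modes after Grimme, 1 atm) at ωB97M-V/def2-TZVP on geometries from B3LYP-D3(BJ)/def2-SVP in the gas phase wherever nothing else is named, with each barrier counted from the reactant at its lowest located minimum. Next comes a -16.3 kcal/mol reaction energy in free energy (low modes after Grimme, 1 atm) between the separate, relaxed molecules of the two sides at ωB97M-V/def2-TZVP//B3LYP-D3(BJ)/def2-SVP in the gas phase. The pass is the last thing I settle. I write down a barrier in free energy (low modes after Grimme, 1 atm) above the reactant at its lowest located minimum at ωB97M-V/def2-TZVP//B3LYP-D3(BJ)/def2-SVP in the gas phase that comes to 46.8 kcal/mol. The blind forecast of 33.0 kcal/mol for the barrier in free energy (low modes after Grimme, 1 atm) above the reactant at its lowest located minimum at ωB97M-V/def2-TZVP//B3LYP-D3(BJ)/def2-SVP in the gas phase was 13.8 kcal/mol too low.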